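`COC(=O)c1ccc([CH2:5][CH2:6][S@:7](C)=[O:8])cc1`

The bonds to be made and broken are those among H5, O8, C5, C6 and S7 in the reaction `COC(=O)c1ccc([CH2:5][CH2:6][S@:7](C)=[O:8])cc1>>COC(=O)c1ccc([CH:5]=[CH2:6])cc1.C[S:7][OH:8]`. The step drawn here, read from left to right, is a sulfoxide syn elimination. One bond forms, H5-O8, and two break, H5-C5 and C6-S7, while C5-C6 rises to a double bond and S7-O8 drops to a single bond. The reactant `COC(=O)c1ccc([CH2:5][CH2:6][S@:7](C)=[O:8])cc1` is a benzene ring with two substituents in para positions: a methyl ester group and a two-carbon chain that ends in a sulfoxide. In that chain C5 is the carbon joined to the ring and C6 is the carbon joined to sulfur. C5 carries two hydrogens, one of which is H5, and C6 also carries two hydrogens. S7 is bonded to C6, to a methyl group and to O8, the oxygen being drawn with a double bond, and the sulfur is a stereocentre of defined configuration as drawn. O8 is attached to S7 alone and bears no hydrogen in the reactant. The reacting atoms therefore lie along one connected chain: H5 on C5, C5 on C6, C6 on S7, S7 on O8. The hydrogen at one end of this chain has to end up on the oxygen at the other end. The ester group, the benzene ring and the methyl group on sulfur take part in none of the listed bond changes. One molecule gives two. The alkene `[CH2:6]=[CH:5]c1ccc(C(=O)OC)cc1` ends in a methylene carbon, C6, which has lost its link to sulfur. The other product, `C[S:7][OH:8]`, is methanesulfenic acid, in which O8 now bears the former H5, S7 bears the methyl group and O8, and the stereocentre is gone.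

Counted from the reactant at its lowest located minimum: electronic energies, gas phase, geometries from B3LYP-D3(BJ)/def2-SVP throughout. The barrier of this step: 32.0 kcal/mol at M06-2X/def2-TZVP; 33.8 kcal/mol at ωB97M-V/def2-TZVP; the move, +1.8 kcal/mol. The 48 steps of its class computed alike show +1.6 kcal/mol in the median for that change, eight of ten between +1.1 kcal/mol and +1.8 kcal/mol: this step lies at the upper edge of that span. The barrier at M06-2X/def2-TZVP with the class's median added came within 0.5 kcal/mol of the barrier at ωB97M-V/def2-TZVP in eight of ten or more of these steps: allow for as much on a next step of the class. This step's own sum, 33.6 kcal/mol, misses its barrier at ωB97M-V/def2-TZVP by 0.2 kcal/mol: within the allowance; taken as it is, the barrier at M06-2X/def2-TZVP misses that at ωB97M-V/def2-TZVP by 1.8 kcal/mol; this step is one of the 48 steps counted.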